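Start with what sits where. In `[CH:7]#[C:2][CH2:9][B:1]1OCCO1` the boron B1 carries two ring oxygens and one carbon, the methylene C9, and C9 is bonded to C2, which holds a triple bond to C7, the chain end with its one hydrogen. In `[CH2:8]=[O:3]` the carbon C8 and the oxygen O3 share a double bond, and C8 also bears two hydrogens. The step as drawn is `C1CO[B:1]([CH2:9][C:2]#[CH:7])O1.[CH2:8]=[O:3]>>C1CO[B:1]([O:3][CH2:8][CH:7]=[C:2]=[CH2:9])O1`. C7-C8 and B1-O3 form, and C9-B1 breaks.

The step drawn here, read from left to right, is a propargylboration of an aldehyde, in which the far end of the triple bond takes the carbonyl carbon over a ring of six.

The forecaster expected one concerted event with no intermediate, a single stage through one transition state. It reasoned that the two ring oxygens would temper the pull of B1 on O3. The barrier should then come mainly from the cost of organising the ring of atoms and of starting to reshape the alkyne. The forecaster judged that formaldehyde would take up C7 readily. Contact at B1-O3 and at C7-C8 should develop first, and C9-B1 should merely loosen by the transition state. It concluded that C7-C8 would change earlier than C9-B1. Partial bond formation at the saddle should put the transition state centrally between the two ends.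

One note on the numbers: what follows is electronic energy at B3LYP-D3(BJ)/def2-SVP in the gas phase wherever nothing else is named, with each barrier counted from the complex of the two partners. Bond orders are Wiberg bond orders in the IAO basis.

The atoms to watch are B1, C7 and C9: 1% into the stretch of the path in which the bonds change, the electronic energy at B3LYP-D3(BJ)/def2-SVP in the gas phase stands at 2.7 kcal/mol above the complex of the two partners; C7-C8 is 3.01 Å long (bond order 0.02), B1-O3 is 2.18 Å long (0.18), C9-B1 is 1.59 Å long (0.91).

Where does the transition state lie? The transition state comes at 52% of the stretch of the path in which the bonds change. The blind forecast that the transition state would be central does not hold: the three forming and breaking bonds have made 36% of their change in bond order at the transition state, on average: by that measure (under 40% early, over 60% late) it is early; where it lies on the way, in per cent of the stretch, is another measure.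

How high is that pass? The calculation gives a 10.0 kcal/mol barrier in electronic energy above the complex of the two partners at ωB97M-V/def2-TZVP//B3LYP-D3(BJ)/def2-SVP in the gas phase. On the path itself the figure is an 8.0 kcal/mol barrier in electronic energy above the complex of the two partners at B3LYP-D3(BJ)/def2-SVP in the gas phase. The blind forecast of 14.0 kcal/mol for the barrier in electronic energy above the complex of the two partners at B3LYP-D3(BJ)/def2-SVP in the gas phase lies 6.0 kcal/mol over the calculated value.

Do the bonds change together or one after the other? Along the path B1-O3 changes before C9-B1. In the computed path, B1-O3 reaches half of its change at 43% of the stretch of the path in which the bonds change, and C9-B1 reaches half of its change at 68% of that stretch. For the pair C7-C8 and C9-B1, the blind forecast that C7-C8 would change before C9-B1 along the path has the numbers leaning in its favour: the bond orders given below put C7-C8 ahead, though it does not lead by enough on every measure for a firm call. As for the shape of the path, the forecast that the path would run in one stage holds: along the path the bonds change in one stage.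

Next, C9-B1 is the bond to look at: 74% into the stretch of the path in which the bonds change, the electronic energy at B3LYP-D3(BJ)/def2-SVP in the gas phase stands at 3.4 kcal/mol below the complex of the two partners; C7-C8 is 1.79 Å long (bond order 0.73), B1-O3 is 1.44 Å long (0.91), C9-B1 is 1.94 Å long (0.37). The point at 74% of that stretch is not the path's end: its energy stands 38.5 kcal/mol above the minimum at the product end of the path. The step has a reaction energy of -41.9 kcal/mol in electronic energy between the minima at the two ends of the path at B3LYP-D3(BJ)/def2-SVP in the gas phase.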